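`COC[C:9](c1ccco1)=[O+:7][BH-:1](C)C`

On the reacting carbon C9 of the reaction as drawn, `COC[C:9](c1ccco1)=[O+:7][BH-:1](C)C>>COC[C@@H:9](c1ccco1)[O:7][B:1](C)C`, sit two carbon groups: a methoxymethyl group, whose methylene carbon is the direct neighbour of C9, and a furan ring, joined through the ring carbon next to the ring oxygen. The step drawn here, read from left to right, is a hydride shift from boron to carbon in the Lewis adduct of a borane and a carbonyl compound. The reactant is one molecule with a chain of three reacting heavy atoms, C9, O7 and B1. C9 is drawn as a three-connected carbon, with a double bond to O7 and single bonds to the methylene carbon and the furan ring. O7 carries the formal positive charge and has B1 as its second neighbour. B1 carries the formal negative charge and is four-coordinate: it holds O7, two methyl groups and the hydrogen H1. The drawn molecule has a net charge of zero, and B1 stands two bonds away from C9 along the chain. One bond forms and one breaks: H1-C9 is the new bond, and B1-H1 is lost. C9-O7 drops to a single bond in the same step. O7 remains attached to B1 on both sides of the arrow, and that link is drawn single in both structures. The methoxymethyl group, the furan ring and the two methyl groups on boron appear on both sides with their own bonds intact. The product, `COC[C@H:9]([O:7][B:1](C)C)c1ccco1`, carries neither formal charge. New in it is the bond from C9 to H1: C9 now bears four different groups and is drawn with a defined configuration, and B1 is three-coordinate, bearing O7 and its two methyl groups. Counted from the reactant at its lowest located minimum: electronic energies, gas phase, geometries from B3LYP-D3(BJ)/def2-SVP throughout. The barrier of this step: 12.5 kcal/mol at B3LYP-D3(BJ)/def2-SVP; 12.0 kcal/mol at B3LYP-D3(BJ)/def2-TZVP; the move, -0.5 kcal/mol. In its class, 120 steps computed alike, the same change comes to -0.8 kcal/mol in the median and to between -1.4 kcal/mol and -0.3 kcal/mol in eight of ten: this step lies inside that span. For a next step of this class computed alike: add the class's median to the barrier at B3LYP-D3(BJ)/def2-SVP and allow for 0.6 kcal/mol: in eight of ten or more of these steps the sum lay that near the barrier at B3LYP-D3(BJ)/def2-TZVP. For this step too the sum came within the allowance: 11.7 kcal/mol, 0.3 kcal/mol from its barrier at B3LYP-D3(BJ)/def2-TZVP; without the median added the miss is 0.5 kcal/mol; this step is itself among the 120 steps counted.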